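What could the forecaster see, and what was hidden from it? It saw this reaction as drawn, `c1cnccc1-c1cc([nH]c1-c1ccc(F)cc1)C1CC[N:4](CC1)[C@@H](CO)[C@H](O)C.[CH3:1][Br:6]>>C[C@@H](O)[C@H](CO)[N@+:4]1([CH3:1])CC[C@H](c2cc(-c3ccncc3)c(-c3ccc(F)cc3)[nH]2)CC1.[Br-:6]`. The numbers of the calculation were hidden from it. The drawing shows a halide displacement at carbon by a tertiary amine. N4 is a ring nitrogen with three carbon neighbours, and C1 is the methyl carbon bonded to Br6. In the product N4 carries C1 and a positive charge, and Br6 stands alone as bromide. So N4-C1 forms and C1-Br6 breaks. What has to be known about this step? Three things: its barrier, and the lengths of N4-C1 and C1-Br6 at the saddle.

The forecaster reasoned that turning two neutral molecules into an ion pair would cost energy. N4 should be a fairly basic nitrogen, and that should help. Its branched neighbour should hinder the approach somewhat. The forecaster argued that the hydroxyl groups near N4 could swing round toward the departing Br6. That contact was expected to lower the electronic barrier noticeably. The forecaster reasoned that joining two species would add a free-energy cost on top. Freezing the side chains should add a little more. For the geometry, the forecaster expected C1-Br6 to be stretched well beyond its normal length. It expected N4-C1 to be well formed but longer than the final bond.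

Each of these claims needs a number behind it. OrbMol v2 (a neural network potential) yielded energies and coordinates. Now for the convention: counting starts at the isolated molecules, with gas-phase free energy (1 atm, 298 K, low modes after Grimme), except where stated.

How high does the barrier lie, then? The two reactants face a 39.5 kcal/mol barrier. The blind guess of 24.0 kcal/mol for the barrier was 15.5 kcal/mol too low. A single starting conformer underlies the barrier.

From which side does N4 meet C1? The saddle point shows N4-C1-Br6 at 178° at the saddle.

How much bonding is present in that structure? Here the charges and the Wiberg bond orders were computed with GFN2-xTB. The computation gives N4-C1 with a bond order of 0.39 at the transition state, beside C1-Br6 with a bond order of 0.55.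

What remains is the two lengths, each beside its reference. The product has N4-C1 at 1.50 Å at the product end of the path, and the saddle point has N4-C1 measuring 1.97 Å at the saddle. The forecast of 2.07 Å for N4-C1 proved 0.10 Å too long. For the other bond, the bromomethane has C1-Br6 of length 1.94 Å at the reactant end of the path, and the saddle point has C1-Br6 of length 2.47 Å in the transition state. The forecast of 2.47 Å for C1-Br6 was right to the printed digit. The potential aims to copy ωB97M-V/def2-TZVPD.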